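The drawn reaction is `c1cc2S[C@@H]([CH:1]=[CH2:6])CC(c2cc1)=O.C1CC(CCC1)[C:3]#[N+:9][O-:7]>>c1cc2C(C[C@H]([C@@H:1]3[O:7][N:9]=[C:3](C4CCCCC4)[CH2:6]3)Sc2cc1)=O`. This is a cycloaddition of a nitrile oxide to a terminal alkene. The substrate, `[CH:1](=[CH2:6])[C@H]1CC(c2c(S1)cccc2)=O`, is a ring of six atoms that holds a sulfur atom and a ketone and shares an edge with a benzene ring. A vinyl group sits on the ring carbon next to sulfur; its inner carbon is C1 and its terminal carbon is C6. The cyclohexyl nitrile oxide, `[N+:9]([O-:7])#[C:3]C1CCCCC1`, carries its cyclohexyl group on C3. C3 is triple-bonded to N9, which bears a formal positive charge, and O7 bears a formal negative charge. In the product, `c1c2c(C(C[C@@H](S2)[C@@H:1]2[O:7][N:9]=[C:3]([CH2:6]2)C2CCCCC2)=O)ccc1`, a new ring of five atoms is joined to the sulfur ring. C6-C3 forms and C1-O7 forms. C6-C1 becomes single, and the triple bond C3-N9 becomes a double bond.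

The forecaster was given the structures, the changing bonds, the method and the questions, and no number. The forecaster reasoned that both new bonds would form in one step and out of perfect synchrony. It thought that overlap between the alkene and the dipole carbon would be the main driver. The forecaster expected C6-C3 to run ahead, and it pictured C1-O7 as the longer of the two. It reasoned that the tighter orbitals of oxygen and the ring substituent on C1 would hold that end back. The forecaster argued that the main cost of the barrier would be bending the nitrile oxide and distorting the alkene. It reasoned that the two partners in contact would gain energy in the gas phase from dispersion and from dipole contact with the ketone and the aromatic ring. It expected part of that gain to be lost at the ordered transition state, and it concluded that the barrier would come out above the distortion cost alone.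

Geometries and energies were produced by a neural network potential named OrbMol v2. The potential aims to copy ωB97M-V/def2-TZVPD. A small network trained on like steps at the potential's target DFT level corrected both geometries and energies. Numbers mean gas-phase electronic energy, counted from the complex of both partners. For the step as drawn, the calculation yields a barrier of 17.6 kcal/mol. The blind forecast of 15.0 kcal/mol for the barrier proved 2.6 kcal/mol too low. The step as a whole carries an energy of reaction of -42.7 kcal/mol between the path's two minima. The barrier is counted from one conformer and arrangement of the partners, and a lower one is not ruled out.

Now the bonds themselves. Here GFN2-xTB gave charges and Wiberg bond orders. The two new bonds appear with C6-C3 with a bond order of 0.27 in the transition state and C1-O7 with a bond order of 0.19. Beside them stand C6-C1 with a bond order of 1.68, C3-N9 with a bond order of 2.12 and N9-O7 with a bond order of 1.35.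

The geometry of the same structures comes next, with C6-C3 measuring 2.17 Å at the saddle point and C6-C3 measuring 1.51 Å in the path's last minimum. The blind guess of 2.20 Å for C6-C3 at the saddle point ended up 0.03 Å too long. For the carbon-oxygen bond, the optimised structures have C1-O7 at 2.26 Å in the transition structure and C1-O7 measuring 1.44 Å at the product end. The blind forecast of 2.40 Å for C1-O7 in the transition state ended up 0.14 Å too long.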